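In `C[C:1](C(C(F)(F)F)C(F)(F)F)([CH3:8])[N+:9](C)(C)[O-:4]>>C[C:1](C(C(F)(F)F)C(F)(F)F)=[CH2:8].C[N:9](C)[OH:4]`, the nitrogen N9 carries two methyl groups and the oxygen O4, and its remaining bond runs to C1. As drawn, from left to right, this step is a Cope elimination.

The reactant `C[C:1]([CH3:8])(C(C(F)(F)F)C(F)(F)F)[N+:9](C)(C)[O-:4]` is an amine oxide. N9 bears a formal positive charge, and O4, bonded to N9 alone, a formal negative charge. C1 has four neighbours: N9, the methyl carbon C8, a second methyl group, and a carbon that bears one hydrogen and two trifluoromethyl groups. H8 is one of the three hydrogens on C8. O4, N9, C1, C8 and H8 lie along one chain of bonds, in that order, and the new bond of the step joins the two ends of that chain.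

Two drawn bonds break and one forms. H8 passes from C8 to O4: C8-H8 breaks and H8-O4 forms. C1-N9 breaks as well, and the single reactant becomes two molecules. C8-C1 rises to a double bond.

The first product, `[CH2:8]=[C:1](C)C(C(F)(F)F)C(F)(F)F`, is an alkene whose double bond ends in a methylene carbon, C8. The second, `C[N:9](C)[OH:4]`, is a hydroxylamine in which O4 bears the former H8 and N9 bears two methyl groups. Neither product carries a formal charge as drawn.

As its zero a barrier has the reactant at its lowest located minimum; the structures are the gas-phase ones throughout, and a solvent model is laid on them in single-point calculations; the barriers told here are electronic energies, all at B3LYP-D3(BJ)/def2-SVP. This step's barrier stands at 10.3 kcal/mol in a conductor-like polarizable continuum model of acetonitrile and at 9.4 kcal/mol in the SMD (solvation model based on density) continuum model of acetonitrile, and the shift is -0.9 kcal/mol. In the class as counted, 77 steps, the barrier shifts by a median of -1.2 kcal/mol, in eight of ten steps by -1.6 kcal/mol to -0.8 kcal/mol; this step, itself not counted, lies within that span. Where a further step of this class comes in, the barrier in the conductor-like model of acetonitrile less 1.2 kcal/mol serves as the estimate of the one in the SMD model of acetonitrile; the margin that goes with the estimate is 0.4 kcal/mol, the farthest that the span runs from its median; no error of a continuum model is in that margin, only the spread of the shift. This step's barrier by the rule is 10.3 kcal/mol less 1.2 kcal/mol, which is 9.1 kcal/mol, beside 9.4 kcal/mol computed in the SMD model of acetonitrile, a distance of 0.3 kcal/mol, inside the margin; the barrier in the conductor-like model of acetonitrile, left as it is, lies 0.9 kcal/mol from the value computed in the SMD model of acetonitrile. On the same geometries the more reliable ωB97M-V/def2-TZVP puts this step's gas-phase barrier 9.3 kcal/mol higher than B3LYP-D3(BJ)/def2-SVP does.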